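`C[Si](C)(C)O[C@H:4]1[CH2:8][CH2:5][C:2]1=O`

The bonds to keep straight here are C5-C8, C4-C2, C5-C2 and C8-C4, all in this reaction: `C[Si](C)(C)O[C@H:4]1[CH2:8][CH2:5][C:2]1=O>>C[Si](C)(C)O[CH:4]=[CH2:8].O=[C:2]=[CH2:5]`. As drawn, from left to right, this step is a [2+2] cycloreversion of a cyclobutanone to a ketene and an alkene.

Start with the reactant. It has a four-membered ring of carbon atoms, and going round it I meet C2, C4, C8 and C5, then back to C2. Those four labels name the ring bonds, and every one of the four ring bonds changes in this step, which is worth remembering when I look at the drawing again.

Next, what each ring atom carries. C2 is the carbonyl carbon: it holds the ketone oxygen and no hydrogen. C5 and C8 are plain methylene carbons with two hydrogens each. C4 is the only substituted ring carbon: it holds one hydrogen and a trimethylsilyloxy group, attached through oxygen, and it is the one stereocentre in the drawing. The silicon, with its three methyl groups, stays outside the list of changing bonds.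

Now the changes. Two bonds break, C5-C8 and C4-C2, and these two share no atom. That cuts the ring into two pieces of two carbons each, C2 with C5 and C4 with C8. The remaining two ring bonds stay in place: C5-C2 rises to a double bond, and C8-C4 rises to a double bond. No bond forms between atoms that were apart in the reactant.

What is new in the products: in the ketene, C2 has double bonds to both C5 and its oxygen, and C5 is a methylene end. In the alkene, C4 keeps its hydrogen and silyloxy group but is no longer a stereocentre, and C8 is a methylene end.

B3LYP-D3(BJ)/def2-SVP for energies, geometries and harmonic frequencies alike, an ideal gas at 298.15 K and 1 atm; in this class one molecule passes through the saddle point, and barriers count from the reactant at its lowest located minimum. Added here are the changes in zero-point energy and thermal enthalpy and the entropy term, which is minus the temperature times the change in entropy. 52.7 kcal/mol in electronic energy, 50.7 kcal/mol in free energy: a correction of -2.0 kcal/mol. 44 reactions counted for the class: a median correction of -1.9 kcal/mol, four in five between -2.7 kcal/mol and -1.4 kcal/mol; here it lies inside that range. Among these reactions a correction of -1.9 kcal/mol brought the electronic barrier to the one in free energy, within a margin of 0.8 kcal/mol, in at least four cases in five. Here: 52.7 kcal/mol less 1.9 kcal/mol leaves 50.8 kcal/mol, against 50.7 kcal/mol computed: 0.1 kcal/mol apart, inside the margin.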